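Bonds to make, read off `C[C:9](Cl)=[C:3]=O.C1C[CH:8]=[CH:5]O1>>C[C@@:9]1(Cl)[C:3](=O)[C@H:5]2OCC[C@@H:8]12`: C9-C8 and C3-C5. The step drawn here, read from left to right, is a [2+2] cycloaddition of a ketene with an alkene to a cyclobutanone. The ketene carries a methyl group and a chlorine on C9, which is doubly bonded to C3, and C3 carries the carbonyl oxygen. The alkene partner is a five-membered ring of four carbons and one oxygen, with its double bond between C5 and C8. C5 bears the ring oxygen and one hydrogen; C8 bears one hydrogen and a ring methylene group. On the ketene side, C9-C3 drops to a single bond. On the ring side, C5-C8 drops to a single bond. New in the product is a four-membered ring of C9, C3, C5 and C8, fused to the five-membered ring along C5-C8. C3 is now a ketone carbon bonded to C9 and C5. C9, with its methyl group, chlorine and two ring bonds, is now a stereocentre, and the product is drawn with a defined configuration there and at C5 and C8. Both barriers are electronic energies in the gas phase, counted from the separated molecules, on geometries from B3LYP-D3(BJ)/def2-SVP. This step's barrier reads 20.1 kcal/mol at B3LYP-D3(BJ)/def2-SVP and 23.5 kcal/mol at B3LYP-D3(BJ)/def2-TZVP, a move by +3.4 kcal/mol. For that change the class's median is +2.8 kcal/mol over 76 steps computed alike; eight of ten lie between +2.0 kcal/mol and +4.0 kcal/mol; this step lies inside that span. Take the barrier at B3LYP-D3(BJ)/def2-SVP of a next step computed alike and add the median of its class; the barrier at B3LYP-D3(BJ)/def2-TZVP should lie within 1.2 kcal/mol of that: of the steps counted, eight of ten or more bear that out. Taken as it is, this step's barrier at B3LYP-D3(BJ)/def2-SVP misses the one at B3LYP-D3(BJ)/def2-TZVP by 3.4 kcal/mol; once the median is added the distance is 0.6 kcal/mol (the sum: 22.9 kcal/mol): within the allowance. This step is one of the 76 steps counted.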